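`CO/[CH:5]=[CH:4]/[CH:9]=[CH2:8].C[C:7](C1CC1)=[S:6]`

What does swapping the cyclopropyl group on C7 for a phenyl group do to this ring-forming reaction?

Let's start with that swap, which is the whole difference between the two reactions. Here is the cyclopropyl reaction as drawn: `CO/[CH:5]=[CH:4]/[CH:9]=[CH2:8].C[C:7](C1CC1)=[S:6]>>CO[C@H:5]1[CH:4]=[CH:9][CH2:8][C@@:7](C)(C2CC2)[S:6]1`. In the phenyl reaction, the same diene, `CO/[CH:5]=[CH:4]/[CH:9]=[CH2:8]`, meets `C[C:7](c1ccccc1)=[S:6]`. Read the labels with care. C5 carries the methoxy group and C8 is the methylene end of the diene. C7 carries a methyl group and the varied group, and it is double-bonded to S6. The change therefore sits directly on an atom that gains a bond.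

Two bonds form, C8-C7 and C5-S6, and a six-membered ring closes. C9-C4 rises to a double bond, while C8-C9, C4-C5 and C7-S6 each drop to a single bond.

That leaves several open questions. How high is the barrier with each group? How far has each new bond come at the transition state, and how evenly do the bonds change? What charge sits on the atoms of the thiocarbonyl unit? Where does the step end?

Take the energy question to begin with. The setting, unless another is named: electronic energy, ωB97M-V/def2-TZVP//B3LYP-D3(BJ)/def2-SVP, the gas phase, with a barrier measured from the separated molecules. With that settled, going from the cyclopropyl member to the phenyl member lowers the barrier in electronic energy above the separated molecules at ωB97M-V/def2-TZVP//B3LYP-D3(BJ)/def2-SVP in the gas phase by 2.0 kcal/mol, from 13.7 kcal/mol to 11.7 kcal/mol.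

Now look at each transition state, and judge for yourself what you make of the pair. Each one is endo, and its reacting atoms form a ring of six atoms. Before we talk about progress, a word on the terms: the bond orders are of Wiberg's kind, in the IAO basis and the charges are IAO charges, at B3LYP-D3(BJ)/def2-SVP. In the calculation, the transition state is early in both members.

The varied group stands on C7, so begin with the new bond at that carbon and compare it with the one at sulfur. Which of C8-C7 and C5-S6 has come further? For the cyclopropyl case, at the transition state of the cyclopropyl member, C5-S6 is less advanced than C8-C7. How evenly do the bonds change? Here, the synchronicity at the transition state of the phenyl member, 0.86, is larger than that at the transition state of the cyclopropyl member, 0.76. Turning to overall progress and the two diene ends, the two members are about the same in the mean share of their change in bond order that the two forming bonds have made, the charge on C8 and the charge on C5, all at the transition state.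

Next, the two atoms of the thiocarbonyl unit. The cyclopropyl member has C7 with a charge of -0.03 e at the transition state of the cyclopropyl member, and the phenyl member has C7 with a charge of -0.05 e at the transition state of the phenyl member. At sulfur, the charge on S6 at the transition state of the phenyl member, -0.18 e, is more positive than that at the transition state of the cyclopropyl member, -0.22 e.

Now for where the step ends: the reaction energy in electronic energy between the separate, relaxed molecules of the two sides at ωB97M-V/def2-TZVP//B3LYP-D3(BJ)/def2-SVP in the gas phase for the cyclopropyl member, -32.3 kcal/mol, and that for the phenyl member, -32.8 kcal/mol, are about the same.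

Finally, back to the two barriers: the barrier in electronic energy above the separated molecules at B3LYP-D3(BJ)/def2-SVP in the gas phase for the cyclopropyl member, 7.3 kcal/mol, is higher than that for the phenyl member, 6.0 kcal/mol.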